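A: The bonds to be made in `CO[C:2](=[CH2:4])/[CH:6]=[CH:3]/COC/[CH:5]=[CH:1]/Cl>>CO[C:2]1=[CH:6][C@@H:3]2COC[C@H:5]2[C@H:1](Cl)[CH2:4]1` are C4-C1 and C3-C5.

B: And the rest of the drawing?

A: Each of C4-C2, C6-C3 and C1-C5 drops to a single bond, and C2-C6 rises to a double bond.

B: What do those atoms carry?

A: C2 bears the methoxy group and C1 bears the chlorine. C3 and C5 are tied by a chain of two methylene groups around an ether oxygen.

B: Which rings does the product have?

A: A six-membered ring of C1, C4, C2, C6, C3 and C5, and a five-membered ring that holds the oxygen and shares C3 and C5 with the first ring. As drawn, from left to right, this step is an intramolecular Diels-Alder reaction.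

B: Where was the geometry found?

A: The saddle point and the minima on both sides were optimised at B3LYP-D3(BJ)/def2-SVP. The saddle point has the shape trans: the two rings meet at a reacting carbon-carbon bond, and the ring fusion is trans. Each other level is a single point on those geometries: B3LYP-D3(BJ)/6-31G(d), then ωB97X-D/6-311+G(d,p).

B: What does going to B3LYP-D3(BJ)/6-31G(d) do to the barrier? What does going to ωB97X-D/6-311+G(d,p) do to it? And how high is the barrier at each?

A: One convention comes in here: unless something else is named, an energy here is an electronic energy at B3LYP-D3(BJ)/def2-SVP in the gas phase and a barrier is counted from the reactant at its lowest located minimum. Start with the basis set alone: in electronic energy in the gas phase, the change from B3LYP-D3(BJ)/def2-SVP to B3LYP-D3(BJ)/6-31G(d)//B3LYP-D3(BJ)/def2-SVP moves the barrier, counted from the reactant at its lowest located minimum, by 0.6 kcal/mol: the two values count as about the same.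

B: And the change of functional and basis set in one move?

A: For that move, in electronic energy in the gas phase, the change from B3LYP-D3(BJ)/def2-SVP to ωB97X-D/6-311+G(d,p)//B3LYP-D3(BJ)/def2-SVP raises the barrier, counted from the reactant at its lowest located minimum, by 5.2 kcal/mol.

B: Now the barriers themselves, from the geometry's own level onward?

A: Level after level on the same structures (the saddle point and the minima on both sides, from B3LYP-D3(BJ)/def2-SVP), the barrier in electronic energy above the reactant at its lowest located minimum in the gas phase reads 27.1 kcal/mol at B3LYP-D3(BJ)/def2-SVP, 26.5 kcal/mol at B3LYP-D3(BJ)/6-31G(d) and 32.3 kcal/mol at ωB97X-D/6-311+G(d,p).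

B: Now the reaction energies, in the same order of levels.

A: The step starts from the optimised structures with a reaction energy of -34.9 kcal/mol in electronic energy between the reactant and the product, each at its lowest located minimum at B3LYP-D3(BJ)/def2-SVP in the gas phase.

B: And the next level?

A: The single point on those structures gives a reaction energy of -35.9 kcal/mol in electronic energy between the reactant and the product, each at its lowest located minimum at B3LYP-D3(BJ)/6-31G(d)//B3LYP-D3(BJ)/def2-SVP in the gas phase.

B: And the last one?

A: There the step comes out with a reaction energy of -39.6 kcal/mol in electronic energy between the reactant and the product, each at its lowest located minimum at ωB97X-D/6-311+G(d,p)//B3LYP-D3(BJ)/def2-SVP in the gas phase.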